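`C=C[C:4]#[N+:9][O-:7].COC(=O)[C:8]1=[CH:2]CCC1=O>>C=C[C:4]1=[N:9][O:7][C@@:8]2(C(=O)OC)C(=O)CC[C@@H:2]12`

`C=C[C:4]#[N+:9][O-:7].O=C1CC[CH:2]=[C:8]1Br>>C=C[C:4]1=[N:9][O:7][C@:8]2(Br)C(=O)CC[C@H:2]12`

The two reactions drawn here belong to one class: read from left to right, each is a 1,3-dipolar cycloaddition of a nitrile oxide to an alkene.

The methoxycarbonyl member and the bromo member start from the same molecule: a nitrile oxide whose carbon, C4, carries a vinyl group. C4 is triple-bonded to a positively charged N9, and N9 is singly bonded to a negatively charged O7. The partner in each case is a cyclopentenone, a five-membered carbon ring with a ketone in it. Its ring double bond runs between C2 and C8. C2 carries one hydrogen and is joined to a ring methylene, while C8 is joined to the ketone carbon.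

The bond changes are the same in both reactions. Two bonds form, C4-C2 and O7-C8, and none of the drawn bonds breaks. C2-C8 drops to a single bond, and C4-N9, drawn triple in the nitrile oxide, is drawn double in the product.

The one change between the members sits on C8. The methoxycarbonyl member has a methyl ester there, and the bromo member has a bromine atom. The group stands directly on a reacting atom, one end of the new O7-C8 bond, and right next to the ketone carbon.

Each product has a new five-membered ring made of C4, N9, O7, C8 and C2, fused to the cyclopentanone along C2-C8, with the vinyl group on C4. In it, C8 is bonded to O7, C2, the ketone carbon and the varied group.

Gaps of 1.0 kcal/mol or less are left uncalled; the numbers compared are electronic energies at B3LYP-D3(BJ)/def2-SVP; each structure is the one optimised in the gas phase, and the solvent model is laid on it by a single point; both members' barriers are counted from the separated molecules.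

The methoxycarbonyl member comes to a barrier of 5.7 kcal/mol in the gas phase, the bromo member to one of 8.3 kcal/mol; between the two lies a gap of 2.6 kcal/mol, the methoxycarbonyl member being the lower.

For the methoxycarbonyl member the barrier in a conductor-like polarizable continuum model of toluene is 6.2 kcal/mol, for the bromo member it is 8.7 kcal/mol: the methoxycarbonyl member has the lower one, by 2.5 kcal/mol.

Set against the gas phase, the conductor-like model of toluene moves the methoxycarbonyl member's barrier by +0.5 kcal/mol and the bromo member's by +0.4 kcal/mol; the gap between the two, counted as the bromo member's barrier less the methoxycarbonyl member's, changes from +2.6 kcal/mol to +2.5 kcal/mol, by 0.1 kcal/mol.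

Taking the counted pairs of the class together, 781 pairs of 884 reactions, by size, the median move is 0.9 kcal/mol for a barrier and 0.2 kcal/mol for a gap, and eight gaps of ten move by 0.4 kcal/mol or less; among the 445 pairs with a called gap in the gas phase the order is the same in the conductor-like model of toluene for 420, the other way round for none and too close to call for 25; this pair is one of those counted.

For a further pair of this class, the gap in the gas phase carries over to the conductor-like model of toluene as it is, within 0.4 kcal/mol in eight cases of ten; the barriers themselves move at least twice as far: 0.9 kcal/mol in the median against 0.2 kcal/mol; these numbers leave aside how near the continuum model comes to the truth.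

The gap of this pair moves by 0.1 kcal/mol, which lies within the 0.4 kcal/mol of eight in ten; the order of the two holds, with the methoxycarbonyl member the lower in the gas phase as in the conductor-like model of toluene.

How often such an estimate holds was counted on some computed cases of the class; for further cases it may hold less often.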